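`C[C:6]#[N+:5][N-:7]/[C:2](C)=[C:8](/Oc1ccccc1)[CH3:10]`

Notes to self on this nitrile imine step. Start with the drawing. C6 is the nitrile carbon and carries a methyl group. N5 is the middle atom of the dipole, and N7 is its other end, bonded to the vinyl carbon C2. C2 carries a methyl group of its own and is double-bonded to C8. C8 holds the phenoxy group and the methyl carbon C10, and C10 carries three hydrogens, one of them named H10. The step as drawn: `C[C:6]#[N+:5][N-:7]/[C:2](C)=[C:8](/Oc1ccccc1)[CH3:10]>>C/[CH:6]=[N:5]/[N:7]=[C:2](/C)[C:8](Oc1ccccc1)=[CH2:10]`.

Reading across the arrow, H10-C6 forms and H10-C10 breaks. C10-C8 rises to a double bond, which leaves a methylene end on C8. C8-C2 drops to a single bond, and C2-N7 rises to a double bond. N5-C6 is drawn triple on the left and double on the right.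

As drawn, from left to right, this step is a [1,6] shift of hydrogen from a methyl group, cis to the dipole on the far carbon of the vinyl group, to the nitrile carbon of an N-vinyl nitrile imine, giving an azine. This shift is one of two rival steps of this nitrile imine, and this calculation does not show it to beat the other, ring closure to a 4H-pyrazole.

Open questions: how high is the saddle point of this shift? How far does that number move when the same structures go to other levels? And how far does it move in a continuum medium?

Ground rules for everything below: the level is ωB97M-V/def2-TZVP//B3LYP-D3(BJ)/def2-SVP in the gas phase, the energies are given in electronic energy and a barrier is counted from the minimum at the reactant end of the path, unless something else is named. In the calculation, moving H10 from C10 to C6 costs a barrier of 20.8 kcal/mol at ωB97M-V/def2-TZVP//B3LYP-D3(BJ)/def2-SVP in the gas phase, in electronic energy, above the minimum at the reactant end of the path.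

That is one number for one saddle point. Now the same saddle point under the other levels: with the saddle point and the minima on both sides kept as optimised at B3LYP-D3(BJ)/def2-SVP, the barrier in electronic energy above the minimum at the reactant end of the path in the gas phase comes to 17.8 kcal/mol at B3LYP-D3(BJ)/def2-SVP, 19.6 kcal/mol at B3LYP/6-31G(d), 18.6 kcal/mol at B3LYP-D3(BJ)/def2-TZVP, 17.0 kcal/mol at PBE0-D3(BJ)/def2-SVP and 20.8 kcal/mol at ωB97M-V/def2-TZVP.

Taking the shifts one at a time, in electronic energy in the gas phase, the change from B3LYP-D3(BJ)/def2-SVP to B3LYP/6-31G(d)//B3LYP-D3(BJ)/def2-SVP raises the barrier, counted from the minimum at the reactant end of the path, by 1.8 kcal/mol. Next in line, in electronic energy in the gas phase, the change from B3LYP-D3(BJ)/def2-SVP to B3LYP-D3(BJ)/def2-TZVP//B3LYP-D3(BJ)/def2-SVP moves the barrier, counted from the minimum at the reactant end of the path, by 0.8 kcal/mol: the two values count as about the same. Third of the three, in electronic energy in the gas phase, the change from B3LYP-D3(BJ)/def2-SVP to PBE0-D3(BJ)/def2-SVP//B3LYP-D3(BJ)/def2-SVP moves the barrier, counted from the minimum at the reactant end of the path, by 0.8 kcal/mol: the two values count as about the same.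

The continuum media come at the end of this list, one medium at a time. The barrier, counted from the minimum at the reactant end of the path, moves by 0.0 kcal/mol on the way from the gas phase into a conductor-like polarizable continuum model of acetonitrile, at B3LYP-D3(BJ)/def2-SVP, in electronic energy: the two values count as about the same, and the barrier, counted from the minimum at the reactant end of the path, moves by 0.3 kcal/mol on the way from the gas phase into the SMD (solvation model based on density) continuum model of acetonitrile, at B3LYP-D3(BJ)/def2-SVP, in electronic energy: the two values count as about the same. The barrier, counted from the minimum at the reactant end of the path, moves by 0.0 kcal/mol on the way from the gas phase into a conductor-like polarizable continuum model of toluene, at B3LYP-D3(BJ)/def2-SVP, in electronic energy: the two values count as about the same, and the barrier, counted from the minimum at the reactant end of the path, moves by 0.7 kcal/mol on the way from the gas phase into the SMD (solvation model based on density) continuum model of toluene, at B3LYP-D3(BJ)/def2-SVP, in electronic energy: the two values count as about the same.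

The path ends at the azine `C=C(Oc1ccccc1)/C(C)=N\N=C\C`. The shift has a -24.6 kcal/mol reaction energy at B3LYP-D3(BJ)/def2-SVP in the gas phase, in electronic energy, between the minima at the two ends of the path. It also has a -31.3 kcal/mol reaction energy at ωB97M-V/def2-TZVP//B3LYP-D3(BJ)/def2-SVP in the gas phase, in electronic energy, between the minima at the two ends of the path.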